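`COc1cccc([C:9](=[CH2:1])[CH2:6][Se@@:3](C)=[O:7])c1>>COc1cccc([C:9]([CH2:1][O:7][Se:3]C)=[CH2:6])c1`

`CC(C)(C)O[C:9](=[CH2:1])[CH2:6][Se@@:3](C)=[O:7]>>CC(C)(C)O[C:9]([CH2:1][O:7][Se:3]C)=[CH2:6]`

The two reactions drawn here belong to one class: read from left to right, each is a [2,3]-sigmatropic rearrangement of an allylic sulfoxide or selenoxide (the Mislow-Evans type).

A single group differs between the two structures, and it stands on C9: a 3-methoxyphenyl ring in the 3-methoxyphenyl member, bonded to C9 through a ring carbon, and a tert-butoxy group in the tert-butoxy member, bonded to C9 through its oxygen. Each reactant is an allylic selenoxide built on the chain C1, C9, C6. C1 is a terminal methylene joined to C9 by a double bond, and C6 is a methylene that links C9 to Se3. Se3 bears a methyl group and the oxygen O7. In both members, in the same step, C1-O7 forms and C6-Se3 breaks. C9-C6 rises to a double bond, C1-C9 drops to a single bond, and Se3-O7 drops to a single bond. The reacting atoms C1, C9, C6, Se3 and O7 form a ring of five atoms at the transition state. C9 is the end of no bond that forms or breaks; it stands directly between C1 and C6, which are. Each product keeps the varied group on C9, now with C6 as the terminal methylene, while C1 carries O7, which links it to Se3 and the methyl group.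

No lower barrier is named where the two lie within 1.0 kcal/mol; for either member a barrier is the height above the reactant at its lowest located minimum; every barrier below is an electronic energy at B3LYP-D3(BJ)/def2-SVP; each structure is the one optimised in the gas phase, and the solvent model is laid on it by a single point.

In the gas phase one finds a barrier of 13.4 kcal/mol for the 3-methoxyphenyl member and of 13.4 kcal/mol for the tert-butoxy member; no gap shows to the tenth: too close to call.

The 3-methoxyphenyl member's barrier stands at 13.7 kcal/mol and the tert-butoxy member's at 14.9 kcal/mol in a conductor-like polarizable continuum model of toluene; between the two lies a gap of 1.2 kcal/mol, the 3-methoxyphenyl member being the lower.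

The barriers move by +0.3 kcal/mol for the 3-methoxyphenyl member and by +1.5 kcal/mol for the tert-butoxy member between the gas phase and the conductor-like model of toluene; with its sign, as the tert-butoxy member's barrier less the 3-methoxyphenyl member's, the gap reads 0.0 kcal/mol and then +1.2 kcal/mol: a move of 1.2 kcal/mol.

Taking the counted pairs of the class together, 156 pairs of 125 reactions, the sizes of the moves have these medians: 1.5 kcal/mol for a barrier, 0.2 kcal/mol for a gap; for eight of ten gaps the move is 0.6 kcal/mol or less; where the gap is called in the gas phase, in 86 pairs, the order holds in the conductor-like model of toluene in 77, turns in none and is too close to call in 9; this pair is one of those counted.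

As for a further pair of this class, the gap in the gas phase carries over to the conductor-like model of toluene as it is, within 0.6 kcal/mol in eight cases of ten; against a gap's 0.2 kcal/mol, a barrier's own median move is 1.5 kcal/mol: twice as much or more; these numbers are on the change of medium alone, not on how true the continuum model is.

The gap of this pair moves by 1.2 kcal/mol, which lies beyond the 0.6 kcal/mol of eight in ten; too close to call in the gas phase, the pair's order is called in the conductor-like model of toluene: the 3-methoxyphenyl member has the lower barrier.

How often such an estimate holds was counted on some computed cases of the class; for further cases it may hold less often.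

Outside that comparison, on the same geometries, the more reliable ωB97M-V/def2-TZVP gives gas-phase barriers of 23.6 kcal/mol for the tert-butoxy member and 19.7 kcal/mol for the 3-methoxyphenyl member. By those values the 3-methoxyphenyl member has the lower barrier.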